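What could the forecaster see, and what could it not? It had the drawn structures and the bonds that change, and it had no number from the calculation. The step as drawn is `C[C@:3](c1ccc(O)cc1)([CH2:7][CH:4]=[CH2:5])[CH:8]=[CH2:2]>>C/[C:3](c1ccc(O)cc1)=[CH:8]\[CH2:2][CH2:5][CH:4]=[CH2:7]`.

The step drawn here, read from left to right, is a Cope rearrangement.

In the reactant C3 is a quaternary carbon. It bears a methyl group, a para-hydroxyphenyl ring, the vinyl arm of C8 and C2, and the allyl arm of C7, C4 and C5. C5-C2 forms and C7-C3 breaks. C4-C7 and C3-C8 each rise to a double bond, and C5-C4 and C8-C2 each drop to a single bond. The six atoms C3, C8, C2, C5, C4 and C7 make up the ring of the transition state, and this path runs through the boat, in which they lie roughly as in the boat form of cyclohexane.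

What has to be estimated from that drawing alone? The forecaster reasoned that a boat rearrangement without substituents would be demanding. It expected the aryl and methyl groups on C3 to ease the climb by stabilizing the separating allyl fragment, but the boat penalty should remain. The forecaster argued that C7-C3 would be weak, and it reasoned that conjugation with the aryl ring would stabilize radical character at C3. C7-C3 should therefore stretch appreciably, while C5-C2 should still be long. The forecaster expected the breaking bond to be the longer of the two. It thought the conjugated double bond of the product would make the step release energy, and it reasoned that this would pull the transition state toward the reactant. The forecaster concluded that this pull and a transition state led by bond breaking would together give a central saddle point.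

The next thing to know is how the two ends and the climb between them come out. Energies are given in electronic energy at ωB97M-V/def2-TZVP//B3LYP-D3(BJ)/def2-SVP in the gas phase and a barrier is counted from the reactant at its lowest located minimum, unless something else is named. What separates the reactant from the product? The calculation returns a reaction energy of -3.0 kcal/mol in electronic energy between the reactant and the product, each at its lowest located minimum at ωB97M-V/def2-TZVP//B3LYP-D3(BJ)/def2-SVP in the gas phase. How high is the saddle point between them? The computed answer is a barrier that comes to 45.2 kcal/mol in electronic energy above the reactant at its lowest located minimum at ωB97M-V/def2-TZVP//B3LYP-D3(BJ)/def2-SVP in the gas phase. The blind forecast of 37.0 kcal/mol for the barrier in electronic energy above the reactant at its lowest located minimum at ωB97M-V/def2-TZVP//B3LYP-D3(BJ)/def2-SVP in the gas phase lies 8.2 kcal/mol under the calculated value.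

How far apart do the reacting ends stand at that saddle point? For the bond on its way out, the reactant has C7-C3 measuring 1.56 Å at the reactant end of the path. The optimised structure then has C7-C3 measuring 2.32 Å at the transition state. The forecast of 2.35 Å for C7-C3 is 0.03 Å longer than the calculated value and counts as a hit. For the new bond, the product has C5-C2 measuring 1.55 Å at the product end of the path. The saddle point has C5-C2 measuring 2.37 Å at the transition state. The forecast of 2.15 Å for C5-C2 is 0.22 Å shorter than the calculated value.

How many stages does the path hold? The path has a single stage.

Distances are one measure, and electrons are another. By bond order is meant the Wiberg bond order in the IAO basis, by charge the IAO charge, at B3LYP-D3(BJ)/def2-SVP. What happens to the charge on the carbons of the two sigma bonds? The reactant has -0.30 e on C5 at the reactant end of the path, and the saddle point has -0.27 e on C5 at the transition state. Its partner shows -0.31 e on C2 at the reactant end of the path and -0.28 e on C2 at the transition state. Across the breaking bond stand -0.23 e on C7 at the reactant end of the path and -0.27 e on C7 at the transition state. The quaternary carbon shows 0.04 e on C3 at the reactant end of the path and 0.03 e on C3 at the transition state.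

Where do the bonds themselves stand at the saddle point? The two sigma bonds show C5-C2 with a bond order of 0.31 and C7-C3 with a bond order of 0.34. The two bound for double-bond order show C4-C7 with a bond order of 1.47 and C3-C8 with a bond order of 1.36. The two bound for single-bond order show C5-C4 with a bond order of 1.51 and C8-C2 with a bond order of 1.55.

How much of the journey is done? C5-C2 has covered 31% of the way to its product bond order, and C7-C3 has covered 64% of the way to its product bond order. C7-C3 is further along than C5-C2 at the transition state. The two forming and breaking bonds have made 48% of their change in bond order on average at the transition state. The blind forecast that the transition state would be central holds: the saddle point is central.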